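Which bonds change when `N#C[C:2]#[N+:9][O-:3].O=C1CCC[CH:8]=[C:4]1Cl>>N#C[C:2]1=[N:9][O:3][C@H:8]2CCCC(=O)[C@@:4]12Cl` runs, and how high is the barrier of this step?

Start with what has to be made and what has to give way. C2-C4 forms and O3-C8 forms: those are the two new bonds. No bond breaks outright. C2-N9 drops to a double bond, and C4-C8 drops to a single bond. N9-O3 is drawn single on both sides of the arrow, so the drawing alone tells us nothing about it.

Now take the left-hand partner slowly. It is a nitrile oxide: a cyano group on C2, C2 triply bonded to N9, and N9 bonded to O3. N9 bears a formal plus charge and O3 a formal minus charge. N9 is the middle atom, and the two ends of the unit are C2 and O3.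

The other partner is a six-membered carbocycle with a ketone in it. Its ring double bond runs between C4 and C8. C4 bears the chlorine and is bonded directly to the ketone carbon. C8 bears one hydrogen and is bonded to a ring methylene.

The labels tell us which end meets which. C2 bonds to C4, the carbon with the chlorine, and O3 bonds to C8, the carbon with the hydrogen. At the transition state the reacting atoms C2, N9, O3, C8 and C4 form a ring of five atoms.

Look next at the product as drawn. It has two fused rings, and the new ring shares C4-C8 with the carbocycle. C2 keeps its cyano group and has a double bond to N9, and the formal charges are gone. C4 now has four neighbours: the chlorine, the ketone carbon, C8 and C2. C8 has its hydrogen, O3, C4 and the ring methylene. The ketone, the chlorine and the cyano group come through untouched.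

Energies are electronic, at B3LYP-D3(BJ)/def2-SVP; the barrier is counted from the complex of the two partners; each number in a solvent rests on single points at the gas-phase geometries and is set against the gas phase; 0.5 kcal/mol or less counts as about the same. The calculation gives this cycloaddition a barrier of 18.8 kcal/mol in the gas phase. In acetonitrile the conductor-like model lowers the barrier by 1.5 kcal/mol and SMD lowers it by 1.3 kcal/mol. In toluene the conductor-like model lowers the barrier by 0.8 kcal/mol and SMD raises it by 0.2 kcal/mol: the second counts as about the same as in the gas phase. In the conductor-like model the barrier comes out 0.7 kcal/mol lower in acetonitrile than in toluene. The charges are IAO charges. The labelled atoms are C2, N9 and O3 of the nitrile oxide and C4 and C8 of the ring double bond, and at them C2-C4 forms, O3-C8 forms, C2-N9 drops to a double bond and C4-C8 drops to a single bond. At the transition state the labelled atoms bear 0.18 e less charge, signs aside, than at the reactant end of the path. Take 100 steps computed alike whose labelled atoms bear over 0.10 e less charge, signs aside, at the transition state: acetonitrile in the conductor-like model lowers the barrier in 31 of them, leaves it about the same in 36 and raises it in 33; this step is among the 31 with the lower barrier; in SMD acetonitrile lowers this step's barrier.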